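Let us begin with what the forecaster had on the board: the drawn structures and the list of bonds that change, and none of the calculated numbers. It saw no energy and no distance. Here is the reaction as drawn: `c1c(OC)c(ccc1-c1oc2c(c1C)[cH:6][c:4]([C@@H]1[C@@H](O)C(=O)c3c(cc(cc3O1)O)O)[cH:2][c:5]2[O:1][C:11](C)([CH:10]=[CH2:9])C)O>>O1[C@@H]([C@H](C(c2c(cc(O)cc12)O)=O)O)[C:4]1=[CH:6]c2c([C:5](=[O:1])[C@@H:2]1[CH2:9][CH:10]=[C:11](C)C)oc(-c1cc(c(O)cc1)OC)c2C`. What happens here is a Claisen shift of an allyl aryl ether.

We read the drawing carefully. In the reactant O1 links the ring carbon C5 to C11, and C11 carries two methyl groups and a vinyl unit made of C10 and C9. In the product O1 is a ketone oxygen on C5, C2 carries one hydrogen, and the side chain hangs from C2 through C9. C9-C2 forms and C11-O1 breaks. C10-C11 turns into a double bond and C9-C10 falls to a single bond. In the ring, C4-C6 and O1-C5 rise to double bonds, while C5-C2 and C2-C4 drop to single bonds.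

How high should such a step lie, and how long should the two bonds be at the saddle point? The forecaster reasoned that the two methyl groups on C11 should weaken and stretch the bond to O1. It expected developing positive charge at C11 to be well stabilized by those methyl groups and the vinyl unit. The forecaster thought that C9 should reach C2 without much hindrance. It reasoned that the benzene ring of a benzofuran should have somewhat less to lose. All this should ease the barrier, in the forecaster's view. The forecaster pictured a dissociative saddle point, with the breaking of C11-O1 more advanced than the forming of C9-C2. It expected C9-C2 to be the longer of the two distances.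

Now we turn to the calculation. Both geometries and energies come from the neural network potential OrbMol v2. The zero is the reactant-side minimum, in gas-phase electronic energy, except where stated. The energy of the step comes out as a 2.9 kcal/mol reaction energy, between the minima at either end. How high is the saddle point? The calculation arrives at a 31.0 kcal/mol barrier, and the blind forecast of 30.0 kcal/mol for the barrier proved 1.0 kcal/mol too low. A single initial conformer underlies the barrier.

What does the saddle point look like, bond by bond? GFN2-xTB supplied the Wiberg bond orders. Around the ring we read C5-C2 with a bond order of 1.21 in the transition state and C2-C4 with a bond order of 1.23. Beside them stand O1-C5 with a bond order of 1.44 and C4-C6 with a bond order of 1.58. The allyl unit has C10-C11 with a bond order of 1.39 and C9-C10 with a bond order of 1.50. The bond that forms and the bond that breaks carry C9-C2 with a bond order of 0.33 and C11-O1 with a bond order of 0.27.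

Now the distances. For the ether bond, the reactant has a C11-O1 length of 1.46 Å at the start of the path. Then comes C11-O1 measuring 2.11 Å in the transition state, and the forecast of 2.35 Å for C11-O1 turned out 0.24 Å too long. For the new bond we look at the product, which has C9-C2 measuring 1.57 Å at the product end. Against it stands C9-C2 measuring 2.20 Å in the transition state, and the guess of 2.50 Å for C9-C2 lay 0.30 Å too long. The potential stands in for ωB97M-V/def2-TZVPD. To match DFT on steps of this kind, the energy of the saddle point was lowered by three tenths of a kcal/mol.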